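What does the step `C[C:9]1=[C:6](c2ccccc2F)[CH2:2][C:3](=[O:1])[CH2:5]1>>C[C:9]([C:6](c1ccccc1F)=[CH2:2])=[CH2:5].[C-:3]#[O+:1]` do to its bonds, and what reaction energy does the calculation give for it? As drawn, from left to right, this step is a cheletropic loss of carbon monoxide from a cyclic ketone to a diene.

C2-C3 and C5-C3 are the two bonds that break, and they are the two ring bonds at the carbonyl carbon C3. No bond forms between atoms that were apart on the reactant side. C2-C6 rises to a double bond, and C9-C5 rises to a double bond. C6-C9 drops to a single bond. C3-O1 rises to a triple bond.

The reactant side is one molecule, the ketone `C[C:9]1=[C:6](c2ccccc2F)[CH2:2][C:3](=[O:1])[CH2:5]1`, a five-membered ring made up of C3, C2, C6, C9 and C5, with its carbon-carbon double bond between C6 and C9. C2 and C5 are methylene carbons. A methyl group stands on C9, and C6 carries a phenyl ring with a fluorine ortho to the ring's point of attachment.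

The product side is two molecules. One is the open-chain diene `[CH2:5]=[C:9](C)[C:6](=[CH2:2])c1ccccc1F`, in which C2 and C5 are now the terminal methylene ends. The other is carbon monoxide, `[C-:3]#[O+:1]`, made of C3 and O1 and drawn with a formal negative charge on C3 and a formal positive charge on O1.

A reaction energy here is the product side's energy less the reactant side's, taken between the separate, relaxed molecules of the two sides; throughout this class one molecule becomes two; the geometries, the harmonic frequencies and the energies all come from one level, B3LYP-D3(BJ)/def2-SVP in the gas phase. In electronic energy the reaction energy is 33.3 kcal/mol, with zero-point energy 29.5 kcal/mol: this step's correction comes to -3.8 kcal/mol. The correction is a change in zero-point energy, the energy that every vibration keeps even at absolute zero: one molecule ends as two, so some vibrations have turned into free motion, and the product side holds less zero-point energy. Whatever the class, over 8,144 computed steps in which one molecule becomes two, the largest with 24 non-hydrogen atoms, the correction has a median of -3.8 kcal/mol, and four in five lie between -5.0 kcal/mol and -2.4 kcal/mol; for a step whose class is not counted, that gives: electronic reaction energy less 3.8 kcal/mol, margin 1.4 kcal/mol. Narrowed to this class (454 counted steps) the median correction is -4.1 kcal/mol and four in five fall between -4.3 kcal/mol and -3.8 kcal/mol; this step's own correction lies at the upper end of that range. The class's rule gives a further step's reaction energy with zero-point energy as its electronic reaction energy less 4.1 kcal/mol, give or take 0.3 kcal/mol, that range's farthest reach from its median; both margins are on the correction between the two kinds of energy, neither on the level's own error. On this step the rule by the count of molecules gives 29.5 kcal/mol, which is the computed value to the tenth. With the class known, 33.3 kcal/mol less 4.1 kcal/mol comes to 29.2 kcal/mol, which leaves 0.3 kcal/mol to the computed 29.5 kcal/mol, inside the class's margin of 0.3 kcal/mol; the nearer estimate is the coarser one. On the same geometries the more reliable ωB97M-V/def2-TZVP gives this step an electronic reaction energy of +27.3 kcal/mol.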